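Look at what sits on the reacting atoms in `CO[C@@H:2]1[CH:8]=[CH:6][O:7]1>>CO/[CH:2]=[CH:8]/[CH:6]=[O:7]`: C2 carries a methoxy group and one hydrogen, C8 and C6 carry one hydrogen each, and O7 has no substituent. The step drawn here, read from left to right, is a four-electron ring opening of a 2H-oxete. What is the reactant, you ask? It is a four-membered ring of three carbons and one oxygen, with one carbon-carbon double bond in it. In that ring C2 is a stereocentre, bonded to O7 and C8, and the double bond is C6-C8, with C6 bonded to O7. And the product? You now have an open chain: an aldehyde group, C6 with O7, at one end, and the methoxy group on C2 at the other, with the C8-C2 double bond drawn E. Which bond is gone? O7-C2 breaks, and the stereocentre at C2 is gone with it. What of the other ring bonds? O7-C6 rises to a double bond, C8-C2 rises to a double bond, and C6-C8 drops to a single bond.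

Only the level of the energy changes: the geometries are those of B3LYP-D3(BJ)/def2-SVP; the energies are electronic, in the gas phase; by reaction energy is meant the difference between the reactant and the product, each at its lowest located minimum. This step's reaction energy reads -32.2 kcal/mol at B3LYP-D3(BJ)/def2-SVP and -33.4 kcal/mol at B3LYP-D3(BJ)/def2-TZVP; the shift is -1.2 kcal/mol. Within the class, over 319 counted steps, the median shift is -0.9 kcal/mol, with eight of ten between -1.8 kcal/mol and -0.1 kcal/mol; this step, one of those counted, lies inside that span. On a further step of the class, the reaction energy at B3LYP-D3(BJ)/def2-TZVP is estimated as the one at B3LYP-D3(BJ)/def2-SVP less 0.9 kcal/mol, give or take 0.9 kcal/mol, that span's farthest reach from its median; it is the shift's spread that the margin measures: how near either level comes to the true value is another matter. For this step the rule yields -32.2 kcal/mol less 0.9 kcal/mol, that is -33.1 kcal/mol, against -33.4 kcal/mol at B3LYP-D3(BJ)/def2-TZVP, a gap of 0.3 kcal/mol, inside the margin.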